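`CO[C:3]1=[N:9][C@H:1](c2ccccc2)[CH2:8]1>>CO[C:3](/[N:9]=[CH:1]/c1ccccc1)=[CH2:8]`

`CO[C:3]1=[N:9][C@H:1](C2OCCO2)[CH2:8]1>>CO[C:3](/[N:9]=[CH:1]/C1OCCO1)=[CH2:8]`

As drawn, from left to right, either reaction is a four-electron ring opening of a 1-azetine.

Same core in both: a neutral four-membered ring carrying a methoxy group. Walking round the ring: C3, N9, C1, C8. C3 holds the methoxy oxygen and is double-bonded to N9; N9 is singly bonded to C1; C1 carries one hydrogen and the varied group; C8 is a methylene linking C1 back to C3. The bond changes are the same for both reactions. C8-C1 breaks, and no bond forms between atoms that were apart. C3-N9 drops to a single bond, C8-C3 rises to a double bond, and N9-C1 rises to a double bond. The one thing that differs is the group on C1, so it sits directly on an atom that loses a bond. In the phenyl member that group is a benzene ring attached through one ring carbon. The group of the 1,3-dioxolan-2-yl member is a five-membered ring with two oxygens, attached through the carbon between them. Each product is an open chain: methylene C8 doubly bonded to C3, which keeps the methoxy group, then N9, then C1, doubly bonded to N9 and bearing its hydrogen and the varied group.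

At 1.0 kcal/mol or less a gap counts as too close to call; no structure is optimised anew for either level: the geometries are those of B3LYP-D3(BJ)/def2-SVP; the zero of both barriers is the reactant at its lowest located minimum; the kind of energy and the medium stay the same throughout: electronic energy, in the gas phase. The phenyl member's barrier stands at 28.4 kcal/mol and the 1,3-dioxolan-2-yl member's at 38.1 kcal/mol at B3LYP-D3(BJ)/def2-SVP; between the two lies a gap of 9.7 kcal/mol, the phenyl member being the lower. At B3LYP-D3(BJ)/def2-TZVP the calculation gives 27.3 kcal/mol for the phenyl member and 36.0 kcal/mol for the 1,3-dioxolan-2-yl member, a gap of 8.7 kcal/mol with the phenyl member as the lower. Going from B3LYP-D3(BJ)/def2-SVP to B3LYP-D3(BJ)/def2-TZVP, the barrier of the phenyl member moves by -1.1 kcal/mol, that of the 1,3-dioxolan-2-yl member by -2.1 kcal/mol; taken as the 1,3-dioxolan-2-yl member's barrier less the phenyl member's, the gap is +9.7 kcal/mol at B3LYP-D3(BJ)/def2-SVP and +8.7 kcal/mol at B3LYP-D3(BJ)/def2-TZVP, a move of 1.0 kcal/mol. Across 399 counted pairs of 336 reactions in this class, the median size of a barrier's move is 1.3 kcal/mol, that of a gap's move 0.3 kcal/mol; 1.0 kcal/mol or less is the move of eight gaps in ten; 266 of the pairs have a gap that is called at B3LYP-D3(BJ)/def2-SVP: at B3LYP-D3(BJ)/def2-TZVP the order is kept in 243 of these, turned round in none and too close to call in 23; the count takes in this pair too. If a further pair of this class is in question, take the gap at B3LYP-D3(BJ)/def2-SVP as the estimate of the gap at B3LYP-D3(BJ)/def2-TZVP, usually to within 1.0 kcal/mol; against a gap's 0.3 kcal/mol, a barrier's own median move is 1.3 kcal/mol: twice as much or more; these numbers leave aside how near either level comes to the truth. This pair's gap moves by 1.0 kcal/mol, within the allowance of 1.0 kcal/mol; the pair's order holds: the phenyl member has the lower barrier at B3LYP-D3(BJ)/def2-SVP and at B3LYP-D3(BJ)/def2-TZVP.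

How often such an estimate holds was counted on some computed cases of the class; for further cases it may hold less often.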